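Notes to self on the acyl shift in `CC(=O)C(O)CC(=O)O`. What the forecaster could see: the two drawn structures, the list of bonds that change, the method and the medium. What it could not see: any energy, any length, any bond order from the calculation.

The structures, as drawn. The whole step is `C[C:4](=O)[CH:3](C[C:2](O)=[O:6])[OH:7]>>C[C:4](=O)[C:2](O)(C[CH:3]=[O:7])[OH:6]`. In the reactant `C[C:4](=O)[CH:3](C[C:2](O)=[O:6])[OH:7]`, C4 is the carbonyl carbon of the acetyl group and sits on C3, the carbon that bears the hydroxyl group made of O7 and H7. One methylene group further along comes C2, the carboxyl carbon, with its carbonyl oxygen O6. In the product `C[C:4](=O)[C:2](O)(C[CH:3]=[O:7])[OH:6]`, the acetyl group stands on C2, which now carries two hydroxyl groups, and C3 is an aldehyde carbon. So C4-C3 breaks and C2-C4 forms, while O7-H7 breaks and O6-H7 forms. C3-O7 rises to a double bond, and C2-O6 drops to a single bond. The reacting atoms C4, C3, O7, H7, O6 and C2 form a ring of six atoms at the transition state.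

Now the forecast. The forecaster pictured the acetyl group moving across while the hydrogen travels between the two oxygens, all without a catalyst. The forecaster reasoned that cutting the carbon-carbon bond would get some help from the aldehyde growing at C3. It reasoned that the carboxyl carbon should be a poor place for the acyl carbon to add to. The forecaster judged that trading a carboxylic acid for a carbon with two hydroxyl groups plus an aldehyde should cost energy, and it concluded that the barrier should therefore be high. The forecaster argued that a costly reaction should put the transition state on the product side, so that the new carbon-carbon contact would already be shorter than in an early case. For the hydrogen, the forecaster thought that a transfer between two oxygens would be roughly even at the saddle point, and it expected a slight lean toward O6.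

On to the calculation, geometry before energy. For the new carbon-carbon bond the optimised saddle point has a C2-C4 distance of 2.22 Å at the transition state, to be set against a C2-C4 distance of 1.55 Å at the product end of the path. The blind forecast of 2.02 Å for C2-C4 at the transition state was 0.20 Å too short. The bond that gives way shows a C4-C3 distance of 2.15 Å, starting from a C4-C3 distance of 1.54 Å at the reactant end of the path.

Next the hydrogen. On the receiving side the saddle point shows an O6-H7 distance of 1.06 Å at the transition state, beside an O6-H7 distance of 0.98 Å at the product end of the path. About this length, the blind forecast of 1.15 Å for O6-H7 at the transition state was 0.09 Å too long, which counts as a hit. On the giving side I note an O7-H7 distance of 1.45 Å, against an O7-H7 distance of 0.97 Å at the reactant end of the path. So at the saddle point the hydrogen lies further toward O6 than in the forecaster's guess of a roughly even transfer with a slight lean.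

How far has each bond come? A definition is needed for that: by bond order is meant the Wiberg bond order in the IAO basis, by charge the IAO charge, at B3LYP-D3(BJ)/def2-SVP. For the two bonds to hydrogen, O7-H7 stands at 77% of its change in bond order at the transition state, and O6-H7 stands at 76% of its change in bond order. At the transition state, O7-H7 and O6-H7 are about equally far along. For the two carbon-carbon bonds, C4-C3 stands at 65% of its change in bond order at the transition state, and C2-C4 stands at 33% of its change in bond order. At the transition state, O6-H7 is further along than C2-C4. Worth keeping too: on average the four forming and breaking bonds stand at 63% of their change in bond order at the transition state. As to where the saddle point lies on the path, the blind forecast that the transition state would be late holds: this is a late transition state. Along the path the bonds change in one stage.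

Charges on the migrating carbon, for later reference: the analysis has C4 with a charge of 0.37 e at the reactant end of the path and C4 with a charge of 0.22 e at the transition state.

Energies come at the end. The convention: what follows is electronic energy at ωB97M-V/def2-TZVP on geometries from B3LYP-D3(BJ)/def2-SVP in the gas phase wherever nothing else is named, with each barrier counted from the minimum at the reactant end of the path. Between the two ends the calculation finds an 18.9 kcal/mol reaction energy in electronic energy between the minima at the two ends of the path at ωB97M-V/def2-TZVP//B3LYP-D3(BJ)/def2-SVP in the gas phase. For the climb to the saddle point, two other methods give a barrier in electronic energy above the minimum at the reactant end of the path at B3LYP-D3(BJ)/def2-SVP in the gas phase that comes to 69.8 kcal/mol and a barrier in electronic energy above the minimum at the reactant end of the path at M06-2X/def2-TZVP//B3LYP-D3(BJ)/def2-SVP in the gas phase that comes to 75.6 kcal/mol. The reference method has a barrier in electronic energy above the minimum at the reactant end of the path at ωB97M-V/def2-TZVP//B3LYP-D3(BJ)/def2-SVP in the gas phase that comes to 76.1 kcal/mol. The blind forecast of 45.0 kcal/mol for the barrier in electronic energy above the minimum at the reactant end of the path at ωB97M-V/def2-TZVP//B3LYP-D3(BJ)/def2-SVP in the gas phase was 31.1 kcal/mol too low.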